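Bonds to make and break in `[CH3:9][OH:4].CC(C)C[N:8]=[CH2:6]>>[CH2:9]=[O:4].CC(C)C[NH:8][CH3:6]`: H9-C6 and H4-N8 form, H9-C9 and O4-H4 break.

As drawn, from left to right, this step is an uncatalysed transfer of two hydrogens from an alcohol to an imine.

Now the account, atom by atom. The alcohol is methanol, `[CH3:9][OH:4]`: C9 carries O4, H9 and two other hydrogens, and O4 carries H4. The imine is `[CH2:6]=[N:8]CC(C)C`: C6 is a methylene end with two hydrogens of its own, double-bonded to N8. N8 carries an isobutyl group and no hydrogen. That group is attached to N8 through its own methylene carbon, and the branch point, a carbon bearing two methyl groups, stands right next to that methylene. Neither reacting carbon bears a carbon substituent: C9 has O4 and hydrogens, C6 has N8 and hydrogens. The one alkyl group at the reacting atoms sits on N8. No atom in the four species has a formal charge.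

Next, the two hydrogens in transit. H9-C9 breaks and H9-C6 forms, which moves H9 from one carbon to the other. O4-H4 breaks and H4-N8 forms, which moves H4 from oxygen to nitrogen. That makes two bonds formed and two broken. Two others change order: C9-O4 rises to a double bond and C6-N8 drops to a single bond. The pair of atoms that starts single-bonded ends double-bonded, and the pair that starts double-bonded ends single-bonded.

On the right stands formaldehyde, `[CH2:9]=[O:4]`, where C9 keeps its two other hydrogens and O4 has none. Beside it stands the secondary amine `[CH3:6][NH:8]CC(C)C`: C6 is now a methyl carbon holding the former H9, and N8 carries the former H4, that methyl group and the isobutyl group. Every bond of the isobutyl group stays as drawn.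

Where on the path from methanol and the imine to formaldehyde and the amine does the saddle point lie, counted by H9-C6, H4-N8, H9-C9 and O4-H4?

At B3LYP-D3(BJ)/def2-SVP in the gas phase: electronic energies, counted from the complex of the two partners; a bond's progress is the share made of its change in Wiberg bond order between the path's two ends. 31.0 kcal/mol up to the saddle point, +2.6 kcal/mol from end to end of the path. At the saddle point H9-C6 measures 1.53 Å (bond order 0.34), H4-N8 measures 1.14 Å (bond order 0.60), H9-C9 measures 1.28 Å (bond order 0.60) and O4-H4 measures 1.36 Å (bond order 0.29). On the mean the four forming and breaking bonds have come 50% of their way at the saddle point; the 92 steps of its class computed alike show a median of 51%, eight of ten between 49% and 56%: this step lies at the lower edge of that span, within a point of its end. Halved at the median of their reaction energies, +4.0 kcal/mol, these steps show a median of 50% at the saddle points of the half with the lower reaction energies and of 54% in the other half: in this class the bonds have come less far at the saddle points of the steps with the lower reaction energies; this step is of the half with the lower reaction energies. Over 159 classes computed alike the classes' saddle points lie at a median of 26% in the most downhill third of the classes, by their median reaction energies (-108.0 kcal/mol to -34.6 kcal/mol), of 39% in the middle third and of 51% in the third at the uphill end (-9.5 kcal/mol to +38.3 kcal/mol); this step's class, at +4.0 kcal/mol, stands in the last third; for related steps textbooks know this direction, the more downhill the earlier the saddle point, as the Hammond postulate. Eight of ten or more of the steps of this step's class keep within 5 points of its median; allow for as much on a next step of the class; less far the lower that next step's reaction energy.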